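A forecaster working blind had the drawn structures, the list of bonds that change, the level, the medium and the question; it had no number from the calculation. The reaction it saw is `C[N+:1](C)([O-:4])[CH:8]1CC(C#N)(C#N)[CH2:2]1>>C[N:1](C)[OH:4].N#CC1(C#N)C[CH:8]=[CH:2]1`. The step drawn here, read from left to right, is a Cope elimination.

The reactant is a four-membered carbon ring. C8 carries N1, and N1 carries two methyl groups and O4, with a formal plus charge on N1 and a formal minus charge on O4. C2 is the ring neighbour of C8, and H2 is one of its two hydrogens. Two cyano groups stand on the ring carbon bonded to C2, and a methylene group links that carbon to C8. H2-O4 forms, while H2-C2 and C8-N1 break. C2-C8 rises to a double bond. The products are `C[N:1](C)[OH:4]`, with O4 now bearing the former H2, and `N#CC1(C#N)C=CC1`, whose ring keeps its four atoms.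

From these structures the forecaster worked toward a height for the barrier. It reasoned that a double bond inside the four-membered ring would make the climb costly. The forecaster argued that the cyano groups would give the developing double bond no strong help. The two methyl groups should make the oxygen a reasonable base. They should also weaken the carbon-nitrogen bond somewhat. The forecaster concluded that the barrier would lie somewhat above that of an open-chain counterpart. For the geometry, the forecaster assumed that the hydrogen transfer would run ahead of the carbon-nitrogen cleavage. It expected considerable stretching of the carbon-nitrogen bond at the saddle point. The forecaster guessed a length for the forming oxygen-hydrogen bond as well. The forecaster judged that the ring of the product and the slow build-up of the double bond would place the transition state midway along the path.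

The calculation now takes over, and its conventions come first: here the level is ωB97M-V/def2-TZVP//B3LYP-D3(BJ)/def2-SVP in the gas phase, energies are told in free energy (low modes after Grimme, 1 atm) and a barrier is measured from the reactant at its lowest located minimum, save where something else is named. The overall balance of the step is a reaction energy of -1.1 kcal/mol in free energy (low modes after Grimme, 1 atm) between the separate, relaxed molecules of the two sides at ωB97M-V/def2-TZVP//B3LYP-D3(BJ)/def2-SVP in the gas phase. The surrounding medium enters next. The barrier, counted from the reactant at its lowest located minimum, rises by 2.1 kcal/mol on the way from the gas phase into the SMD (solvation model based on density) continuum model of acetonitrile, at B3LYP-D3(BJ)/def2-SVP, in electronic energy. The barrier, counted from the reactant at its lowest located minimum, moves by 0.7 kcal/mol on the way from the gas phase into the SMD (solvation model based on density) continuum model of toluene, at B3LYP-D3(BJ)/def2-SVP, in electronic energy: the two values count as about the same. The height of the barrier itself comes next, level by level. The barrier in free energy (low modes after Grimme, 1 atm) above the reactant at its lowest located minimum in the gas phase, always with the saddle point and the minima on both sides as optimised at B3LYP-D3(BJ)/def2-SVP, comes to 18.2 kcal/mol at B3LYP-D3(BJ)/def2-SVP, 25.0 kcal/mol at M06-2X/6-311+G(d,p), 25.5 kcal/mol at M06-2X/def2-TZVP, 18.3 kcal/mol at PBE0-D3(BJ)/def2-SVP and 24.9 kcal/mol at ωB97M-V/def2-TZVP. The blind forecast of 29.0 kcal/mol for the barrier in free energy (low modes after Grimme, 1 atm) above the reactant at its lowest located minimum at ωB97M-V/def2-TZVP//B3LYP-D3(BJ)/def2-SVP in the gas phase came out 4.1 kcal/mol too high.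

The geometry of the saddle point can now be taken bond by bond, beginning with the new partner of the hydrogen. At the oxygen, the path ends with H2-O4 measuring 0.97 Å at the product end of the path, and the saddle point has H2-O4 measuring 1.18 Å at the transition state. The forecast of 1.25 Å for H2-O4 came out 0.07 Å too long, which counts as a hit. The bond that H2 leaves spans H2-C2 measuring 1.10 Å at the reactant end of the path and H2-C2 measuring 1.43 Å at the transition state. At the departing nitrogen, the reactant has C8-N1 measuring 1.52 Å at the reactant end of the path, and the saddle point has C8-N1 measuring 1.95 Å at the transition state. The forecast of 2.02 Å for C8-N1 came out 0.07 Å too long, which counts as a hit.

Distances give one view of the saddle point, and bonding gives another. For bonding, bond orders are Wiberg bond orders in the IAO basis and charges are IAO charges, at B3LYP-D3(BJ)/def2-SVP. The saddle point carries a bond order of 0.49 for H2-O4 at the transition state and a bond order of 0.39 for H2-C2. The bond order of C8-N1 at the transition state, 0.48, is larger than that of H2-C2, 0.39. The ring itself shows a bond order of 1.29 for C2-C8 at the transition state.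

Charges on the atoms of the step come next. At the oxygen, the reactant has a charge of -0.70 e on O4 at the reactant end of the path, and the saddle point has a charge of -0.48 e on O4 at the transition state. At the nitrogen, the reactant has a charge of 0.28 e on N1 at the reactant end of the path, and the saddle point has a charge of 0.14 e on N1 at the transition state. For the migrating hydrogen, the reactant has a charge of 0.18 e on H2 at the reactant end of the path, and the saddle point has a charge of 0.26 e on H2 at the transition state.

The course of the path remains. The path runs in one stage. Along the path H2-C2 and H2-O4 change together, and along the path H2-O4 and C8-N1 change together. The last question is how far each bond has come at the saddle point. H2-O4 has made 56% of its change in bond order at the transition state, and H2-C2 has made 58% of its change in bond order. H2-C2 and H2-O4 are about equally far along at the transition state. C8-N1 has made 45% of its change in bond order at the transition state. The three forming and breaking bonds have made 53% of their change in bond order on average. The blind forecast that the transition state would be central holds: this is a central transition state.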